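Which bonds have to be made and broken in `C/[C:8](=[CH:4]/[CH:6]=[N:5]/c1ccoc1)[O:9][SiH:3](C)C>>C[C:8](/[CH:4]=[CH:6]\[N:5](c1ccoc1)[SiH:3](C)C)=[O:9]`?

The step drawn here, read from left to right, is a 1,5-shift of a silyl group from oxygen to nitrogen.

N5-Si3 forms and O9-Si3 breaks. Four further bonds, all among the atoms between N5 and O9, change their order.

What is the reactant? It is a silyl enol ether that carries a carbon-nitrogen double bond at the end of its chain. The chain runs Si3, O9, C8, C4, C6, N5, and it is open: six atoms with no bond between its two ends. Si3 bears two methyl groups and one hydrogen, and O9 joins it to C8. C8 bears a methyl group and has a double bond to C4. C4 and C6 each bear one hydrogen, and a single bond joins them. C6 has a double bond to N5.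

What stands on the nitrogen? N5 bears a furan ring, five atoms with one oxygen among them, bonded through a carbon that is not a neighbour of the ring oxygen. None of the bonds of that ring changes as drawn.

How are the double bonds drawn? Across the C4-C8 double bond, O9 and C6 stand cis. Across the N5-C6 double bond, C4 and the furan ring stand trans.

Which orders change? C4-C6 rises to a double bond and C8-O9 rises to a double bond. N5-C6 drops to a single bond and C4-C8 drops to a single bond.

What is new in the product? It is a ketone at C8, and N5 now bears Si3, the furan ring and C6 by three single bonds. Across the new C4-C6 double bond, C8 and N5 stand cis.

In this class one molecule passes through the saddle point; level, geometries and harmonic frequencies: B3LYP-D3(BJ)/def2-SVP; an ideal gas, 298.15 K, 1 atm; barriers count from the reactant at its lowest located minimum. The Gibbs free energy of activation is the electronic barrier plus the changes in zero-point energy and thermal enthalpy, plus the entropy term, which is minus the temperature times the change in entropy. A correction of +2.4 kcal/mol leads from 5.1 kcal/mol in electronic energy to 7.5 kcal/mol in free energy. By itself the entropy term is +2.7 kcal/mol: on one molecule's way to the saddle point, translation and nearly all rotation stay as they were. Over 46 counted reactions of the class: a median of +2.3 kcal/mol, +1.7 kcal/mol to +3.6 kcal/mol for four in five; here it lies inside that range. A margin of 1.3 kcal/mol around the electronic barrier plus 2.3 kcal/mol took in at least four in five of these reactions: keep it for a further reaction. Here: 7.4 kcal/mol by the sum, 7.5 kcal/mol by the calculation: 0.1 kcal/mol apart, inside the margin.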